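The bonds to make and break, by atom label, all sit in this reaction: `Fc1c(F)c(F)c([C:7]([CH:9]=[C:10]=[O:6])=[O:3])c(F)c1F.C1C[C:5](=[O:8])C1>>Fc1c(F)c(F)c([C:7]2=[CH:9][C:10](=[O:6])[O:8][C:5]3(CCC3)[O:3]2)c(F)c1F`. The step drawn here, read from left to right, is a [4+2] cycloaddition of an alpha-oxoketene with a carbonyl compound to a 1,3-dioxin-4-one.

Two bonds have to form, O3-C5 and C10-O8. Nothing breaks outright and no atom leaves; the remaining changes are changes of bond order. Start with the ketene partner, built on the chain C7, C9, C10. C7 is a ketone carbon: it carries the pentafluorophenyl ring and is double-bonded to O3. C9 carries one hydrogen and is double-bonded to C10. C10 is the ketene carbon, with a second double bond to O6 and no substituent at all. The stretch O3, C7, C9, C10 is what this molecule puts into the new ring, and O3 and C10 are its two ends. The other partner is cyclobutanone, a ring of four carbons. C5 is its carbonyl carbon, double-bonded to O8 and flanked by two ring methylene groups. C5 and O8 are the two atoms it puts into the new ring. The pairing as drawn: O3 goes onto C5, and O8 goes onto C10. C5-O8 drops to a single bond, O3-C7 drops to a single bond, C9-C10 drops to a single bond, and C7-C9 rises to a double bond. What is new in the product is the six-membered ring of O3, C7, C9, C10, O8 and C5. C5 is now a spiro centre bearing O3 and O8 beside its two methylene groups, and C10 bears O6, O8 and C9.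

Both barriers are electronic energies in the gas phase, counted from the complex of the two partners, on geometries from B3LYP-D3(BJ)/def2-SVP. From the separated molecules this step's barrier at M06-2X/def2-TZVP reads 2.4 kcal/mol; they first bind to a complex 7.2 kcal/mol below them, and from that complex the barriers here are counted. At M06-2X/def2-TZVP this step's barrier is 9.6 kcal/mol, at ωB97M-V/def2-TZVP 8.9 kcal/mol: a move by -0.7 kcal/mol. That move has a median of -1.1 kcal/mol in its class (248 steps computed alike) and runs from -1.5 kcal/mol to -0.7 kcal/mol in eight of ten: this step lies at the upper edge of that span. What to allow for on a next step of this class computed alike: 0.4 kcal/mol around the barrier at M06-2X/def2-TZVP with the class's median added, as in eight of ten or more of these steps. For this step the sum is 8.5 kcal/mol and the barrier at ωB97M-V/def2-TZVP 8.9 kcal/mol: 0.4 kcal/mol apart, within the allowance; with nothing added the two barriers lie 0.7 kcal/mol apart; this step is itself among the 248 steps counted.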